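I start with what the forecaster could see. It had the two drawn structures, the list of bonds that change, and the method to be used. It had no energy, no distance and no bond order from any calculation.

I look at the same drawings. The reactant is `[N:1]#[C:4][CH2:3][NH:2][CH:9]=[O:8]`. I walk along its chain of six atoms: O8, C9, N2, C3, C4, N1. A formyl group sits at one end. A cyano group sits at the other. The product is `[H]/[N:2]=[CH:9]/[O:8][N:1]=[C:4]=[CH2:3]`. I compare the two. N2-C3 breaks. O8-N1 forms, and it joins the two ends of the chain. Those two changes draw the six atoms into a ring at the transition state. The other four bonds of the chain shift with them. In the drawing, C9-N2 rises to a double bond. C3-C4 rises to a double bond too. O8-C9 drops to a single bond. The cyano triple bond becomes a double bond within a cumulated unit that ends in the methylene carbon C3.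

Now the forecast. The forecaster pictured a single cyclic shift across the six-atom chain. It reasoned that a cyano group should be a reluctant partner, since its triple bond should be strong. It thought the lone pair on the cyano nitrogen would lie along the axis and would offer poor overlap to the incoming oxygen. The forecaster judged that the product side should be costly, because a stable amide would be given up for a cumulated unit. The forecaster concluded that the barrier should be high for a shift of this type. The forecaster inferred that the saddle point would be pulled toward the product. It expected both partial bonds to be of about equal length, with the two changes roughly in step.

I turn to the calculation, geometry to begin with. The saddle point shows lengths of 1.78 Å for O8-N1 and 2.68 Å for N2-C3 at the transition state. For scale, the calculation gives an N2-C3 distance of 1.45 Å at the reactant end of the path. It also gives an O8-N1 distance of 1.44 Å at the product end of the path.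

How far has each bond gone? A convention is needed: by bond order is meant the Wiberg bond order in the IAO basis, by charge the IAO charge, at B3LYP-D3(BJ)/def2-SVP. The calculation finds N2-C3 with a bond order of 0.13 at the transition state and O8-N1 with a bond order of 0.55. In terms of progress, N2-C3 has covered 88% of the way to its product bond order. For the other bond, O8-N1 has covered 60% of the way to its product bond order. As for the sequence, along the path O8-N1 lags behind N2-C3. The two changes are less in step, and the two partial bonds differ more in length, than the forecaster expected. On the form of the path, the path runs in one stage.

Now I need the height. One convention again: unless something else is named, an energy here is an electronic energy at ωB97M-V/def2-TZVP on geometries from B3LYP-D3(BJ)/def2-SVP in the gas phase, and a barrier is counted from the minimum at the reactant end of the path. The calculation gives a 96.0 kcal/mol barrier in electronic energy above the minimum at the reactant end of the path at ωB97M-V/def2-TZVP//B3LYP-D3(BJ)/def2-SVP in the gas phase. The other end of the path comes with a reaction energy of 76.0 kcal/mol in electronic energy between the minima at the two ends of the path at ωB97M-V/def2-TZVP//B3LYP-D3(BJ)/def2-SVP in the gas phase.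

I go through the guesses one at a time. On the position of the saddle point: the blind forecast that the transition state would be late holds: the saddle point is late. On the new bond: the blind forecast of 1.95 Å for O8-N1 at the transition state came out 0.17 Å too long. On the bond that is given up: the forecast of 2.05 Å for N2-C3 came out 0.63 Å too short. On the height: the blind forecast of 49.0 kcal/mol for the barrier in electronic energy above the minimum at the reactant end of the path at ωB97M-V/def2-TZVP//B3LYP-D3(BJ)/def2-SVP in the gas phase came out 47.0 kcal/mol too low.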